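Here is what the forecaster saw: `C[CH:3]([CH3:5])[CH2:1]C(N)[CH:4]=[O:9]>>NC1[CH:4]([OH:9])[CH2:1]1.C[CH:3]=[CH2:5]`. The forecaster thought this step a fragmentation with a group transfer, carried by a cyclic array of six atoms.

The drawing can be read without any computing. C3 carries a methyl group and is joined to both C5 and C1. C1 is joined to the carbon bearing the amino group, and that carbon is joined to C4 of the aldehyde group, with O9 on C4. In the product, C1, the amino carbon and C4 make a three-membered ring, and O9 carries the former H5 as a hydroxyl group. The other fragment is propene. C1-C4 forms and O9-H5 forms, C3-C1 breaks and C5-H5 breaks, C3-C5 rises to a double bond and C4-O9 drops to a single bond.

What should all this cost? The forecaster judged that breaking an unactivated carbon-carbon single bond should be expensive. It expected the new carbon-carbon bond to sit inside a three-membered ring, and it reasoned that the cost of that ring would be felt already at the transition state. It reasoned that the gains from the alkene and the hydroxyl group would arrive towards the end of the path. The forecaster concluded that the barrier should lie above those of ordinary fragmentations of the same type.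

And the geometry? The forecaster inferred that C1 would have to detach from C3 to a large extent before it could close the ring, so C3-C1 should be stretched a long way. It expected the hydrogen transfer to trail the movement of the heavy atoms somewhat, with C5-H5 clearly lengthened. The forecaster concluded that the transition state should lie late, close to the products, since the step should cost energy overall and leave the ring in the product.

Each of these items can now be asked about in turn. How far has C1 moved from C3? The optimised structures have C3-C1 measuring 1.54 Å at the reactant end of the path and C3-C1 measuring 2.39 Å at the transition state. The forecast of 2.15 Å for C3-C1 came out 0.24 Å too short. What has happened to the hydrogen on C5? Here the path has C5-H5 measuring 1.10 Å at the reactant end of the path and C5-H5 measuring 1.26 Å at the transition state. The forecast of 1.40 Å for C5-H5 came out 0.14 Å too long.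

The two new bonds need the same question. For the ring bond, the computed structures hold C1-C4 measuring 1.81 Å and C1-C4 measuring 1.52 Å at the product end of the path. For the bond to oxygen, they hold O9-H5 measuring 1.35 Å at the transition state and O9-H5 measuring 0.97 Å at the product end of the path.

What of the bonding itself at the saddle point? The bond orders are of Wiberg's kind, in the IAO basis and the charges are IAO charges, at B3LYP-D3(BJ)/def2-SVP. The two bonds on their way out carry C3-C1 with a bond order of 0.33 at the transition state and C5-H5 with a bond order of 0.56. The two incoming bonds carry C1-C4 with a bond order of 0.57 and O9-H5 with a bond order of 0.32. The remaining pair shows C3-C5 with a bond order of 1.33 and C4-O9 with a bond order of 1.35.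

Does charge shift meanwhile? The migrating atom shows H5 with a charge of 0.12 e at the reactant end of the path and H5 with a charge of 0.24 e at the transition state. Its receiving atom shows O9 with a charge of -0.38 e at the reactant end of the path and O9 with a charge of -0.49 e at the transition state. The carbonyl carbon shows C4 with a charge of 0.25 e at the reactant end of the path and C4 with a charge of 0.13 e at the transition state.

How much of each change has been made by the saddle point? C3-C1 stands at 67% of its change in bond order, and C1-C4 stands at 59% of its change in bond order. C5-H5 stands at 43% of its change in bond order, and O9-H5 stands at 39% of its change in bond order. Across the whole set, the four forming and breaking bonds have made 52% of their change in bond order on average. The blind forecast that the transition state would be late does not hold: the transition state is central.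

The energy remains to be asked for. The level is ωB97M-V/def2-TZVP//B3LYP-D3(BJ)/def2-SVP in the gas phase and the energies are given in electronic energy, unless something else is named; a barrier is counted from the minimum at the reactant end of the path. The path closes with a 38.1 kcal/mol reaction energy in electronic energy between the minima at the two ends of the path at ωB97M-V/def2-TZVP//B3LYP-D3(BJ)/def2-SVP in the gas phase. And how high is the saddle point? With the saddle point and the minima on both sides kept as optimised at B3LYP-D3(BJ)/def2-SVP, the barrier in electronic energy above the minimum at the reactant end of the path in the gas phase comes to 80.5 kcal/mol at B3LYP-D3(BJ)/def2-SVP, 83.9 kcal/mol at M06-2X/def2-TZVP and 85.8 kcal/mol at ωB97M-V/def2-TZVP. The blind forecast of 62.0 kcal/mol for the barrier in electronic energy above the minimum at the reactant end of the path at ωB97M-V/def2-TZVP//B3LYP-D3(BJ)/def2-SVP in the gas phase came out 23.8 kcal/mol too low.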